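`C[Si](C)(C)C[C:2]1=[CH:8][S:7][C@H:4]1C>>C[Si](C)(C)C/[C:2](=[CH:4]\C)[CH:8]=[S:7]`

`COc1ccc([C:2]2=[CH:8][S:7][C@@H:4]2C)cc1>>COc1ccc(/[C:2]([CH:8]=[S:7])=[CH:4]\C)cc1`

The two reactions shown share their class: either one, taken from left to right as drawn, is a four-electron ring opening of a 2H-thiete.

One group separates the two structures: the (trimethylsilyl)methyl member bears a (trimethylsilyl)methyl group on C2 where the 4-methoxyphenyl member bears a 4-methoxyphenyl group. Each left-hand side is a four-membered ring of three carbon atoms and one sulfur atom. In that ring, S7 is bonded to C4 and to C8, C2 is bonded to C4, and a double bond joins C2 and C8; C4 also carries a methyl group. Each right-hand side is an open chain branching at C2, with the methyl group at the end of the C4 arm and sulfur at the end of the C8 arm. In both reactions S7-C4 breaks, and the ring is gone. S7-C8 rises to a double bond, C2-C4 rises to a double bond, and C8-C2 drops to a single bond. C2 is thus an atom whose bonds change, and the varied group stands on it on each side. In the (trimethylsilyl)methyl member a methylene carbon is bonded to C2, and the silicon atom is attached to that methylene carbon, two bonds from C2. In the 4-methoxyphenyl member a carbon of the benzene ring is bonded to C2, and the methoxy group stands para to that carbon.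

Either member's reaction energy is a difference between the reactant and the product, each at its lowest located minimum: right-hand side less left-hand side; lower means further towards the negative; at 1.0 kcal/mol or less apart, two reaction energies are too close to call; the four reaction energies are electronic energies, computed for the gas phase; the same structures, those optimised at B3LYP-D3(BJ)/def2-SVP, are used at both levels. Taken at B3LYP-D3(BJ)/def2-SVP, the reaction energy is -10.9 kcal/mol in the (trimethylsilyl)methyl member's case and -4.3 kcal/mol in the 4-methoxyphenyl member's; the two differ by 6.6 kcal/mol, with the (trimethylsilyl)methyl member the lower. The (trimethylsilyl)methyl member has a reaction energy of -10.2 kcal/mol at B3LYP-D3(BJ)/def2-TZVP, the 4-methoxyphenyl member one of -4.3 kcal/mol; the (trimethylsilyl)methyl member's reaction energy is the lower of the two, by 5.9 kcal/mol. The difference, the 4-methoxyphenyl member's reaction energy less the (trimethylsilyl)methyl member's, is what a formal exchange would cost or give: the 4-methoxyphenyl member's reaction forwards together with the (trimethylsilyl)methyl member's backwards. Between B3LYP-D3(BJ)/def2-SVP and B3LYP-D3(BJ)/def2-TZVP the shifts in reaction energy are +0.7 kcal/mol for the (trimethylsilyl)methyl member, 0.0 kcal/mol for the 4-methoxyphenyl member; the difference between the two changes by 0.7 kcal/mol, from +6.6 kcal/mol to +5.9 kcal/mol. Within the class (120 counted pairs from 97 reactions), this change of level shifts a reaction energy by 0.3 kcal/mol and the difference within a pair by 0.5 kcal/mol, median sizes; in eight pairs out of ten the difference changes by at most 1.0 kcal/mol; ranking is possible at B3LYP-D3(BJ)/def2-SVP for 87 pairs: at B3LYP-D3(BJ)/def2-TZVP the ranking comes out the same in 84, opposite in none, too close to call in 3; this pair was itself counted for the class. In the case of one more pair from this class, carry the difference at B3LYP-D3(BJ)/def2-SVP over unchanged; eight times out of ten the difference at B3LYP-D3(BJ)/def2-TZVP lies within 1.0 kcal/mol of that; in 84 of the 87 ranked pairs the lower member stays the same; here the difference is no steadier than a single reaction energy, whose median shift is 0.3 kcal/mol against 0.5 kcal/mol; agreement between the two settings is counted; the accuracy of either level is a separate matter. In this pair the difference changes by 0.7 kcal/mol, within the rule's 1.0 kcal/mol; the (trimethylsilyl)methyl member stays the lower member, at B3LYP-D3(BJ)/def2-SVP and at B3LYP-D3(BJ)/def2-TZVP.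

How often such an estimate holds was counted on some computed cases of the class; for further cases it may hold less often.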